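Which bonds have to be made and broken between the labelled atoms of `Fc1ccc([C:7]#[N+:9][CH2-:5])cc1.c1coc(C[C:8]#[CH:2])n1>>Fc1ccc([C:7]2=[N:9][CH2:5][CH:2]=[C:8]2Cc2ncco2)cc1`, and what barrier does the calculation find for this step? As drawn, from left to right, this step is a 1,3-dipolar cycloaddition of a nitrile ylide to an alkyne. Two bonds have to be made, C7-C8 and C5-C2, and none has to be broken. The nitrile ylide is a chain of three atoms: C7, N9 and C5. C7 bears a fluorophenyl ring with the fluorine para to C7, and a triple bond joins it to N9. N9 carries a formal positive charge, and C5, a methylene end with two hydrogens, carries a formal negative charge. The alkyne is terminal: C2 carries one hydrogen, and C8 carries a methylene group that links it to the ring carbon between the oxygen and the nitrogen of an oxazole. The new bonds pair the aryl-bearing C7 with the substituted alkyne carbon C8, and the methylene end C5 with the hydrogen-bearing C2. The product has a five-membered ring with one nitrogen atom in it. Around that ring run C7, N9, C5, C2 and C8. C8-C2, a triple bond in the alkyne, is a double bond in the product, and the carbon-nitrogen triple bond of the ylide is a double bond there. Neither formal charge remains in the product. Each barrier stands above the separated molecules; one level serves throughout, B3LYP-D3(BJ)/def2-SVP, and the energies are electronic; no structure was relaxed in a solvent model: each such model acts on the gas-phase geometries as they are. From the gas phase to a conductor-like polarizable continuum model of acetonitrile this step's barrier goes from 2.4 kcal/mol to 4.5 kcal/mol: the change of medium shifts the barrier by +2.1 kcal/mol. With 305 steps of this class counted, the same change of medium shifts the barrier by +1.8 kcal/mol in the median, and by +1.1 kcal/mol to +2.6 kcal/mol in eight of ten; this step, itself counted, lies within that span. Where a further step of this class comes in, its barrier in the gas phase plus 1.8 kcal/mol stands for the one in the conductor-like model of acetonitrile, the margin being 0.8 kcal/mol (so far does the span reach from its median); the margin is on the shift alone, not on how true the continuum model is. This step's barrier by the rule is 2.4 kcal/mol plus 1.8 kcal/mol, which is 4.2 kcal/mol; in the conductor-like model of acetonitrile the calculation finds 4.5 kcal/mol; the gap, 0.3 kcal/mol, lies inside the margin; the barrier in the gas phase, left as it is, lies 2.1 kcal/mol from the value computed in the conductor-like model of acetonitrile.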